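Bonds to make and break come first: in `CC[C:1]1=[CH:9][CH:7]=[CH:8][C@:3]1(C)[C:4](=O)OC>>CC[C:1]1=[C:3](C)[C@@H:8]([C:4](=O)OC)[CH:7]=[CH:9]1`, C4-C8 forms and C4-C3 breaks. The step drawn here, read from left to right, is a [1,5]-sigmatropic shift of an acyl group around a cyclopentadiene ring.

The reactant `CC[C:1]1=[CH:9][CH:7]=[CH:8][C@:3]1(C)[C:4](=O)OC` is a cyclopentadiene. Its five-membered carbon ring runs through C1, C9, C7, C8 and C3, with double bonds at C9-C1 and C8-C7 and a single bond at C7-C9 between them. C3 is the saturated ring atom. Its four carbon neighbours are C1, C8, a methyl carbon and C4, and it carries no hydrogen, which makes it the stereocentre of the reactant. C4 is the carbonyl carbon of the ester group, and it also bears the carbonyl oxygen and a methoxy group. C1 carries an ethyl group, while C9, C7 and C8 each carry one hydrogen. The atom that receives C4 is C8, a direct ring neighbour of C3.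

The ester group stays intact as a unit, attached through C4 on both sides of the reaction. Four ring bonds change their order in the same step: C3-C1 rises to a double bond and C7-C9 rises to a double bond, whereas C8-C7 drops to a single bond and C9-C1 drops to a single bond. In the product `CC[C:1]1=[C:3](C)[C@@H:8]([C:4](=O)OC)[CH:7]=[CH:9]1`, C3 is a doubly bonded ring carbon that bears the methyl group. C8 now bears the ester group beside its hydrogen and is the stereocentre of the product.

The geometries come from B3LYP-D3(BJ)/def2-SVP; the barriers, electronic energies in the gas phase, count from the reactant at its lowest located minimum. +0.6 kcal/mol: by so much this step's barrier moves from B3LYP/def2-SVP, 29.1 kcal/mol, to B3LYP-D3(BJ)/def2-SVP, 29.7 kcal/mol. In its class, 136 steps computed alike, the same change comes to +0.4 kcal/mol in the median and to between -0.3 kcal/mol and +1.2 kcal/mol in eight of ten: this step lies inside that span. A small median move, +0.4 kcal/mol: what counts on a next step of this class computed alike is the allowance, 0.8 kcal/mol around the barrier at B3LYP/def2-SVP with the median added: it held in eight of ten or more of these steps. On this step itself 29.1 kcal/mol with the median added gives 29.5 kcal/mol, 0.2 kcal/mol from the 29.7 kcal/mol at B3LYP-D3(BJ)/def2-SVP: within that allowance; without the median added the miss is 0.6 kcal/mol; this step is one of the 136 steps counted.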